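Student: Which bonds change in this step, and how far is its barrier corrected?

Tutor: Take the drawing, `C[C:2](=O)[C:1](=[O:8])[NH:5]O>>C[CH:2]=O.O[N:5]=[C:1]=[O:8]`, and read the groups at the reacting atoms: C2 is a carbonyl carbon with a methyl group on it, C1 is a second carbonyl carbon bonded to C2, with O8 as its oxygen, and N5 on C1 bears H5 and a hydroxyl group. What changes in this step is this: a carbon-hydrogen bond forms, a carbon-carbon bond breaks, a hydrogen-nitrogen bond breaks and a carbon-nitrogen single bond becomes a double bond; the class of this step holds steps that start from one molecule, taken from two public data sets and computed anew, that share one pattern of such changes with it. For the class it counts which bonds change and which of them share an atom, nothing else in the molecule; no member has more than 9 non-hydrogen atoms. The reactant is one open-chain molecule. C2 carries no hydrogen in it, and H5 is the one hydrogen on N5. The step takes H5 off N5: N5-H5 breaks and C2-H5 forms. C1-C2 breaks in the same step, which splits the chain into two molecules. At the saddle point C2, C1, N5 and H5 form a four-membered ring, and O8 lies outside it. One product is acetaldehyde, whose C2 now bears the former H5 beside the methyl group and its oxygen. In the other product, C1 has lost its bond to carbon and stands between N5 and O8 with a double bond to each, and N5 bears no hydrogen. Both barriers count from the minimum at the reactant end of the path, at B3LYP-D3(BJ)/def2-SVP in the gas phase, with geometries and harmonic frequencies of that level; in this class one molecule passes through the saddle point. No vibration is ever at rest; what all of them keep at absolute zero is the zero-point energy, and its change enters the barrier. A correction of -5.5 kcal/mol leads from this step's barrier of 83.8 kcal/mol in electronic energy to 78.3 kcal/mol with zero-point energy. 163 steps counted for the class: a median correction of -5.1 kcal/mol, four in five between -6.6 kcal/mol and -3.5 kcal/mol; this step's correction lies inside that range. An estimate for a further step of the class: its electronic barrier with 5.1 kcal/mol taken off, give or take 1.6 kcal/mol; at least four counted steps in five bear that out. The rule's answer for this step is 78.7 kcal/mol, the calculated barrier 78.3 kcal/mol; they part by 0.4 kcal/mol: inside the margin.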